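Start with the structures as drawn, and keep your eye on the reacting atoms: `CS[C@@H]1[C@H](C)[C@@H:2]2[CH:4]=[N:9][C@@:1]1(C)[N:6]=[N:8]2>>CS[C@@H]1[C@H](C)[CH:2]=[CH:4][N:9]=[C:1]1C.[N:8]#[N:6]`. What sits on them? C1 bears a methyl group, and the ring carbon next to it bears the methylthio group. C2 bears a hydrogen, and the ring carbon next to it bears a methyl group. You can read C1 and C2 as the two bridgeheads, joined by three bridges of two atoms each: the pair N6 and N8, the pair N9 and C4, and the two substituted carbons.

Which bonds must change? Two bonds break: C1-N6 and N8-C2. N6 and N8 leave as dinitrogen, and N6-N8 ends as a triple bond. C1-N9 rises to a double bond, C2-C4 rises to a double bond, and C4-N9 drops to a single bond. What remains is a six-membered ring of C1, N9, C4, C2 and the two substituted carbons.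

The step drawn here, read from left to right, is a retro-Diels-Alder loss of dinitrogen from the bicyclic adduct of an azine and an alkene.

The saddle point and the minima on both sides were optimised at B3LYP-D3(BJ)/def2-SVP. Every other level here is a single point on those geometries. Two questions stand open. How high is the barrier, and how far does the figure differ from level to level?

Unless something else is named, an energy here is an electronic energy at B3LYP-D3(BJ)/def2-SVP in the gas phase, and a barrier is counted from the reactant at its lowest located minimum. For this step, the calculation gives a barrier of 6.4 kcal/mol in electronic energy above the reactant at its lowest located minimum at B3LYP-D3(BJ)/def2-SVP in the gas phase. The two sides are separated by a reaction energy in electronic energy between the separate, relaxed molecules of the two sides at B3LYP-D3(BJ)/def2-SVP in the gas phase that comes to -35.1 kcal/mol.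

What happens when you change the basis set alone? Take B3LYP-D3(BJ)/6-31G(d). The saddle point here has a barrier of 6.2 kcal/mol in electronic energy above the reactant at its lowest located minimum at B3LYP-D3(BJ)/6-31G(d)//B3LYP-D3(BJ)/def2-SVP in the gas phase. For the two sides, you get a reaction energy in electronic energy between the separate, relaxed molecules of the two sides at B3LYP-D3(BJ)/6-31G(d)//B3LYP-D3(BJ)/def2-SVP in the gas phase that comes to -33.5 kcal/mol. In electronic energy in the gas phase, the change from B3LYP-D3(BJ)/def2-SVP to B3LYP-D3(BJ)/6-31G(d)//B3LYP-D3(BJ)/def2-SVP moves the barrier, counted from the reactant at its lowest located minimum, by 0.3 kcal/mol, which counts as about the same.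

And the last level, where both the functional and the basis set are different? Take M06-2X/6-311+G(d,p). This saddle point now carries a barrier of 8.5 kcal/mol in electronic energy above the reactant at its lowest located minimum at M06-2X/6-311+G(d,p)//B3LYP-D3(BJ)/def2-SVP in the gas phase. The two sides are separated by a reaction energy in electronic energy between the separate, relaxed molecules of the two sides at M06-2X/6-311+G(d,p)//B3LYP-D3(BJ)/def2-SVP in the gas phase that comes to -38.6 kcal/mol. In electronic energy in the gas phase, the change from B3LYP-D3(BJ)/def2-SVP to M06-2X/6-311+G(d,p)//B3LYP-D3(BJ)/def2-SVP raises the barrier, counted from the reactant at its lowest located minimum, by 2.0 kcal/mol.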